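Question: in `CC[C:5](C)(C)[C:7]#[N:6]>>CC[C:5](C)(C)[N+:6]#[C-:7]`, which bonds change, how high is the barrier, and what margin does a further step of this kind need? On the left, C5 carries two methyl groups, an ethyl group and the cyano group, which is bonded to it through C7. What changes in this step is this: a carbon-nitrogen bond forms and a carbon-carbon bond breaks; the class of this step holds steps that start from one molecule, taken from two public data sets and computed anew, that share one pattern of such changes with it. For the class it counts which bonds change and which of them share an atom, nothing else in the molecule; no member has more than 10 non-hydrogen atoms.

The reactant is a neutral, open-chain nitrile. C5 is a quaternary carbon: its four neighbours are all carbon atoms and it bears no hydrogen. The ethyl group is attached to C5 through its methylene end. C7 has two neighbours as drawn, C5 by a single bond and N6 by a triple bond, and N6 is the terminal atom of the chain, bonded to C7 alone. Neither C7 nor N6 bears a hydrogen or a formal charge. Three atoms react, C5, C7 and N6, and C5 is the atom shared by both changes. C5-C7 breaks, and the new bond C5-N6 forms in the same step. The product is an isocyanide, an isomer of the reactant and neutral overall. Its new bond C5-N6 joins the quaternary carbon to nitrogen, N6 now bears a formal positive charge, and C7, now terminal, bears a formal negative charge and has N6 as its sole neighbour.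

The two barriers are taken from the minimum at the reactant end of the path; one level serves throughout, B3LYP-D3(BJ)/def2-SVP, for geometries and harmonic frequencies too; free energies are for an ideal gas at 1 atm, 298.15 K; in this class one molecule passes through the saddle point. Three terms lead from the electronic barrier to the free energy of activation: zero-point energy, thermal enthalpy, and minus the temperature times the entropy, each as a change. This step's barrier: 62.8 kcal/mol in electronic energy, 60.4 kcal/mol in free energy; the correction is -2.4 kcal/mol. -0.4 kcal/mol is the entropy term by itself: translation and nearly all rotation of the single molecule carry through to the saddle point unchanged. -2.0 kcal/mol is the median correction over 250 of the class's steps, and -3.3 kcal/mol to -1.3 kcal/mol holds four in five of them; the step told here lies inside that range. On a further step of the class take 2.0 kcal/mol off the electronic barrier and keep a margin of 1.3 kcal/mol: that held in at least four of five counted steps. Here: 60.8 kcal/mol with the median correction, 60.4 kcal/mol by the calculation: 0.4 kcal/mol apart, inside the margin.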